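Let us begin with what the forecaster has in front of it: the two structures, the bonds that change, the level and the medium. It has none of the calculation's numbers. We put the same drawing on the board and take it slowly: `CC(=O)c1ccc(/[CH:3]=[S+:8]/[O-:5])cc1.CC(=O)[C:6]#[CH:9]>>CC(=O)c1ccc([C@@H:3]2[S:8][O:5][C:6](C(C)=O)=[CH:9]2)cc1`

The step drawn here, read from left to right, is a 1,3-dipolar cycloaddition of a sulfine (a thiocarbonyl oxide) to an alkyne.

Partner A is `CC(=O)c1ccc(/[CH:3]=[S+:8]/[O-:5])cc1`, which bears C3, O5 and S8, and partner B is `[CH:9]#[C:6]C(C)=O`, which bears C6 and C9.

Let us read the drawing before anything else. In partner A, C3 carries a ring with an acetyl group para to it, and C3 is double-bonded to S8, which in turn carries O5. S8 bears the formal plus charge and O5 the formal minus charge. In partner B, C6 bears an acetyl group and C9 is the terminal carbon of the triple bond. C3-C9 and O5-C6 form, C3-S8 drops to a single bond, and C9-C6 goes from a triple to a double bond. The product ring has five atoms: C3, S8, O5, C6 and C9.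

Now we follow the forecaster. The forecaster reasoned that with nothing breaking outright the step should be strongly exothermic and the transition state should come early. The forecaster thought the para-acetyl group would drain electron density from C3. It judged the acetyl group on C6 to make the alkyne electron-poor as well. Two electron-poor partners should interact weakly, and that mismatch would push the barrier up. The forecaster expected C3 to reach for C9 as the most electrophilic site, and it reasoned that C3-C9 would be the shorter forming bond. O5-C6 was expected to stay considerably longer, since C6 is the substituted end of the alkyne and O5 the less nucleophilic end of the dipole.

With that on the left of the board, we turn to the right side and start from the geometry. The calculation locates a saddle point with a single imaginary frequency of 412i cm-1. Across the carbon-carbon gap we measure a C3-C9 distance of 2.08 Å at the transition state.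

The forecast of 2.15 Å for C3-C9 is 0.07 Å longer than the calculated value and counts as a hit.

Across the other gap we then measure an O5-C6 distance of 2.30 Å.

The forecast of 2.55 Å for O5-C6 is 0.25 Å longer than the calculated value.

In the finished ring we measure a C3-C9 distance of 1.51 Å at the product end of the path and an O5-C6 distance of 1.36 Å.

Distances alone leave the electrons out of the account, so we bring in a second kind of number. Here the charges are IAO charges and the bond orders are of Wiberg's kind, in the IAO basis, at B3LYP-D3(BJ)/def2-SVP. The three bonds of the old framework show C3-S8 with a bond order of 1.24 at the transition state, C9-C6 with a bond order of 2.43 and S8-O5 with a bond order of 1.19. For the new pair, the bond order of C3-C9 at the transition state, 0.41, is larger than that of O5-C6, 0.23. C3-C9 has covered 41% of the way to its product bond order at the transition state, and O5-C6 has covered 21% of the way to its product bond order. On average the two forming bonds stand at 31% of their change in bond order.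

The blind forecast that the transition state would be early holds: this is an early transition state.

How do the two new bonds share the work? At the transition state, C3-C9 is further along than O5-C6. The saddle point has a synchronicity of 0.69 at the transition state. C3-C9 makes up 73% of the stretching of the two forming bonds in the imaginary mode, and O5-C6 makes up 27% of the stretching of the two forming bonds in the imaginary mode. The path has a single stage, and along the path C3-C9 changes before O5-C6.

Next we write up the frontier orbitals. For the first molecule we note the HOMO of partner A at -6.5 eV at B3LYP-D3(BJ)/def2-SVP and the LUMO of partner A at -3.1 eV at B3LYP-D3(BJ)/def2-SVP. For the second we note the HOMO of partner B at -7.4 eV at B3LYP-D3(BJ)/def2-SVP and the LUMO of partner B at -1.8 eV at B3LYP-D3(BJ)/def2-SVP. Pairing them across, the gap from the HOMO of partner A to the LUMO of partner B at B3LYP-D3(BJ)/def2-SVP, 4.7 eV, is larger than the gap from the HOMO of partner B to the LUMO of partner A at B3LYP-D3(BJ)/def2-SVP, 4.3 eV.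

Now we can talk about energy. Unless something else is named, an energy here is an electronic energy at ωB97M-V/def2-TZVP on geometries from B3LYP-D3(BJ)/def2-SVP in the gas phase, and a barrier is counted from the separated molecules. We begin with what it costs to bend the two molecules into their saddle-point shapes. Here the electronic distortion energy of partner A at B3LYP-D3(BJ)/def2-SVP in the gas phase, 11.8 kcal/mol, is larger than that of partner B, 8.7 kcal/mol. On the same footing, the 11.8 kcal/mol of electronic energy to distort partner A, the 8.7 kcal/mol of electronic energy to distort partner B and the electronic interaction energy of -14.5 kcal/mol between them add up to the barrier of 6.0 kcal/mol in electronic energy above the separated molecules at B3LYP-D3(BJ)/def2-SVP in the gas phase.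

The whole step, from one side of the arrow to the other, comes with a reaction energy of -55.7 kcal/mol in electronic energy between the separate, relaxed molecules of the two sides at ωB97M-V/def2-TZVP//B3LYP-D3(BJ)/def2-SVP in the gas phase.

That leaves the pass itself, and for it the calculation arrives at a barrier in electronic energy above the separated molecules at ωB97M-V/def2-TZVP//B3LYP-D3(BJ)/def2-SVP in the gas phase that comes to 15.5 kcal/mol.

The blind forecast of 19.0 kcal/mol for the barrier in electronic energy above the separated molecules at ωB97M-V/def2-TZVP//B3LYP-D3(BJ)/def2-SVP in the gas phase lies 3.5 kcal/mol over the calculated value.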